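I begin with what the forecaster could see. It had the drawn structures, the list of bonds that change, and the question. It had no number from any calculation. I put myself in the same seat and read the drawing.

The reactant is `C[O:7][CH:4](C)[CH3:2]`. C4 carries the oxygen O7, the hydrogen H4, the methyl carbon C2 and one further methyl group. On the product side I read `C[O+:7]=[C-:4]C` and `[CH4:2]`. So C4-H4 breaks. C4-C2 breaks. C2-H4 forms. Both leaving atoms come off the same carbon and bond to each other. The three reacting atoms, C4, C2 and H4, make a ring of three at the saddle point. In the drawn product C4 has a formal negative charge and O7 a formal positive one, and O7-C4 rises to a double bond.

Now the forecaster's reasoning, kept short. The forecaster pictured what remains as a carbene that should be stabilised by the lone pair on O7. It reasoned that this fragment should nevertheless be costly to make. The forecaster thought of the back reaction as an insertion of the carbene into methane, and it expected that insertion to have a cost of its own. The forecaster reasoned that the forward barrier should be the cost of the reaction plus the cost of that insertion. That is how its barrier would come about.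

For the geometry, the forecaster pictured H4 bridging C4 and C2. It expected the methyl carbon to stand a long distance from C4. It expected C4-H4 to be stretched to a smaller degree, since the forecaster thought the hydrogen would be handed over at the last stage. The forecaster reasoned that so costly a step should have a transition state that looks like the products. It judged that the long stretch between C4 and C2 should point the same way, and it guessed a late transition state.

The saddle point and the energies at ωB97X-D3/def2-TZVP are those of the data set of Grambow, Pattanaik and Green: electronic energies with zero-point energy in the gas phase, each side as the set optimised it, the molecules of a side together as one complex. The set checked that the motion of the imaginary mode fits the bonds that change and reports no path followed down from the saddle point. Bond orders (Wiberg, IAO basis) and IAO charges are ours, at B3LYP-D3(BJ)/def2-SVP on the set's geometries, as is any energy named at that level.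

I take the bonds one at a time. The carbon-carbon bond comes up now. The optimised structures have C4-C2 at 1.52 Å in the reactant and C4-C2 at 2.19 Å at the transition state. On this distance, the forecast of 2.25 Å for C4-C2 is 0.06 Å longer than the calculated value and counts as a hit.

Next the bond from C4 to its hydrogen. The geometries show C4-H4 at 1.10 Å in the reactant and C4-H4 at 1.21 Å at the transition state. The forecast of 1.25 Å for C4-H4 is 0.04 Å longer than the calculated value and counts as a hit.

The new bond closes the ring of three. Here I find C2-H4 at 1.40 Å, against C2-H4 at 1.09 Å in the products' complex. Setting the two bonds of H4 side by side: C2-H4 at the transition state, 1.40 Å, is longer than C4-H4, 1.21 Å.

Now the energies. I want the height of the saddle point. The calculation gives a barrier above the reactant that comes to 81.9 kcal/mol. Held against that height, the blind forecast of 92.0 kcal/mol for the barrier lies 10.1 kcal/mol over the calculated value.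

Then the two sides against each other. The computed energies yield a reaction energy that comes to 54.0 kcal/mol. For the way back there is a 27.9 kcal/mol reverse barrier above the products' complex.

What is left is the look of the saddle point. I turn to bond orders. There is a C4-H4 bond order of 0.63 at the transition state, with a C4-C2 bond order of 0.57 and a C2-H4 bond order of 0.30. The bond to oxygen has an O7-C4 bond order of 1.16. As shares of each bond's change: C2-H4 has made 31% of its change in bond order, and C4-H4 has made 32% of its change in bond order. For the carbon-carbon bond, C4-C2 has made 44% of its change in bond order. One figure covers all three: on average the three forming and breaking bonds stand at 36% of their change in bond order. As to where the saddle point stands between the two sides, the blind forecast that the transition state would be late does not hold: this is an early transition state.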